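In `C1CC1[N+:5](=[CH2:6])[O-:2]` the nitrogen N5 carries a cyclopropyl group and is bonded to O2 and doubly to the methylene carbon C6. In `C[C:8](C(F)(F)F)=[CH2:4]` the alkene carbon C8 carries a methyl group and a trifluoromethyl group, and its partner C4 is a methylene end. The two molecules combine as `C1CC1[N+:5](=[CH2:6])[O-:2].C[C:8](C(F)(F)F)=[CH2:4]>>C[C@:8]1(C(F)(F)F)[O:2][N:5](C2CC2)[CH2:6][CH2:4]1`. As drawn, from left to right, this step is a 1,3-dipolar cycloaddition of a nitrone to an alkene. C6-C4 and O2-C8 form, and a five-membered ring closes through O2, N5, C6, C4 and C8. C6-N5 drops to a single bond, and C4-C8 drops to a single bond.

From the structures alone, the trifluoromethyl group should draw electron density from the alkene and should let the nitrone oxygen engage it more readily than a plain alkene. The quaternary centre forming at C8 should raise the barrier slightly. The forecaster reasoned that turning two pi bonds into two sigma bonds in a stable ring would release a good deal of energy. It reasoned that the cost of the ring and the lost conjugation of the nitrone would hold that release short of a large one.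

For the energies that come next, unless something else is named, barriers are counted from the separated molecules and given in electronic energy, in the gas phase, at ωB97M-V/def2-TZVP//B3LYP-D3(BJ)/def2-SVP. The path computed for this step runs through the endo saddle point. Endo and exo go by the alkene's methyl group here, and not by its trifluoromethyl group. The climb to the saddle point comes out as a 13.9 kcal/mol barrier at ωB97M-V/def2-TZVP//B3LYP-D3(BJ)/def2-SVP in the gas phase, in electronic energy, above the separated molecules. The blind forecast of 14.0 kcal/mol for the barrier in electronic energy above the separated molecules at ωB97M-V/def2-TZVP//B3LYP-D3(BJ)/def2-SVP in the gas phase proved 0.1 kcal/mol too high, which counts as a hit.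

The kind of energy comes next. With zero-point energy the step has a 15.1 kcal/mol barrier at ωB97M-V/def2-TZVP//B3LYP-D3(BJ)/def2-SVP in the gas phase, in electronic energy with zero-point energy, above the separated molecules. Enthalpy brings a 14.6 kcal/mol barrier at ωB97M-V/def2-TZVP//B3LYP-D3(BJ)/def2-SVP in the gas phase, in enthalpy, above the separated molecules. Free energy brings a 28.4 kcal/mol barrier at ωB97M-V/def2-TZVP//B3LYP-D3(BJ)/def2-SVP in the gas phase, in free energy (harmonic, 1 atm), above the separated molecules. The low modes after Grimme give a 28.9 kcal/mol barrier at ωB97M-V/def2-TZVP//B3LYP-D3(BJ)/def2-SVP in the gas phase, in free energy (low modes after Grimme, 1 atm), above the separated molecules. The standard state of a free energy for dissolved species is the reference concentration at which each species is counted, unit molarity. Harmonic modes on that reference give a 26.5 kcal/mol barrier at ωB97M-V/def2-TZVP//B3LYP-D3(BJ)/def2-SVP in the gas phase, in free energy (harmonic, 1 M), above the separated molecules. The low modes after Grimme on the same reference give a 27.0 kcal/mol barrier at ωB97M-V/def2-TZVP//B3LYP-D3(BJ)/def2-SVP in the gas phase, in free energy (low modes after Grimme, 1 M), above the separated molecules.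

All of these count from the separated molecules. The two partners also form a complex at the reactant end of the path, and that minimum is a second starting point. Counted from there, the calculation has a 14.8 kcal/mol barrier at ωB97M-V/def2-TZVP//B3LYP-D3(BJ)/def2-SVP in the gas phase, in electronic energy, above the complex of the two partners. The same zero yields a 17.8 kcal/mol barrier at ωB97M-V/def2-TZVP//B3LYP-D3(BJ)/def2-SVP in the gas phase, in free energy (harmonic, 1 atm), above the complex of the two partners. Counted from the complex of the two partners the barrier in electronic energy at B3LYP-D3(BJ)/def2-SVP in the gas phase is 2.6 kcal/mol higher than counted from the separated molecules. Keep basis-set superposition in mind: with a double-zeta basis, partners that sit close use each other's basis functions, so the complex and the saddle point both come out a few kcal/mol too low relative to the separated molecules.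

What remains is where the step leads. The step has a -26.4 kcal/mol reaction energy at B3LYP-D3(BJ)/def2-SVP in the gas phase, in electronic energy, between the minima at the two ends of the path. The path also shows a -32.0 kcal/mol reaction energy at ωB97M-V/def2-TZVP//B3LYP-D3(BJ)/def2-SVP in the gas phase, in electronic energy, between the minima at the two ends of the path. The reaction has a -37.5 kcal/mol reaction energy at ωB97M-V/def2-TZVP//B3LYP-D3(BJ)/def2-SVP in the gas phase, in electronic energy, between the separate, relaxed molecules of the two sides. The blind forecast of -24.0 kcal/mol for the reaction energy in electronic energy between the separate, relaxed molecules of the two sides at ωB97M-V/def2-TZVP//B3LYP-D3(BJ)/def2-SVP in the gas phase proved 13.5 kcal/mol too high.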